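Bonds to make and break, read off `C[CH:8]1[CH:3]([CH:2]=O)[CH:9]1C>>C[CH:8]([CH:2]=O)/[CH:3]=[CH:9]/C`: C8-C2 is the one to make, C3-C2 and C8-C9 are the ones to break, and C3-C9 rises to a double bond. The bonds that change in this step: a carbon-carbon bond forms, two carbon-carbon bonds break and a carbon-carbon single bond becomes a double bond; the members of its class, steps that start from one molecule, drawn from two public data sets and recomputed here, share this pattern. For the class it counts which bonds change and which of them share an atom, nothing else in the molecule; no member has more than 10 non-hydrogen atoms.

The reactant is a cyclopropane carrying an aldehyde group and two methyl groups, its three-membered carbon ring made of C3, C8 and C9. C3 bears the aldehyde carbon C2 and one hydrogen; C2 has its double bond to oxygen and one hydrogen of its own. C8 and C9 are the two ring neighbours of C3, and each bears one methyl group and one hydrogen. The molecule carries no formal charge. In the step the aldehyde carbon changes its carbon partner: C3-C2 breaks and C8-C2 forms, moving C2 from one ring carbon to its neighbour. C8-C9 breaks in the same step, and that opens the ring. At the saddle point the reacting atoms C2, C3, C8 and C9 form a ring of four atoms. The product is an open-chain aldehyde: C8 now bears the aldehyde group beside its methyl group and one hydrogen, and the new double bond between C3 and C9 is drawn trans.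

Measured from the minimum at the reactant end of the path, the two barriers share one level, B3LYP-D3(BJ)/def2-SVP in the gas phase, which also gave geometries and harmonic frequencies; in this class one molecule passes through the saddle point. To the electronic barrier is added the change in zero-point energy, the energy that a molecule's vibrations keep even at absolute zero. With zero-point energy the barrier of this step reads 70.8 kcal/mol, in electronic energy 73.7 kcal/mol: they differ by the correction, -2.9 kcal/mol. The class is counted over 406 steps: their median correction is -2.8 kcal/mol, and four in five of them fall between -3.8 kcal/mol and -2.0 kcal/mol; the step told here lies inside that range. Taking 2.8 kcal/mol off the electronic barrier of each of these steps gave the one with zero-point energy to within 1.0 kcal/mol in at least four cases in five: the margin to keep. Applied here the rule yields 70.9 kcal/mol, the calculation 70.8 kcal/mol; that leaves 0.1 kcal/mol, which is inside the margin.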